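I have one molecule and two ways out of it. Here it is with its reacting atoms labelled: `C/[C:10]([CH3:5])=[CH:1]/[CH:2]=[CH:7]\[CH:11]=[CH:6]\F`. I read the chain along its labels: C5, C10, C1, C2, C7, C11, C6. C5 is a methyl carbon on C10. C10 is double-bonded to C1, C2 to C7 and C11 to C6. Fluorine is bonded to C6. H5 is the hydrogen on C5 that moves, and it has two possible destinations.

The one-five hydrogen shift is drawn as `C/[C:10]([CH3:5])=[CH:1]/[CH:2]=[CH:7]\C=C\F>>C[C:10](=[CH2:5])/[CH:1]=[CH:2]\[CH2:7]/C=C/F`. I walk through it. H5-C5 breaks and H5-C7 forms. C5-C10 rises to a double bond, and C1-C2 rises to a double bond. C10-C1 drops to a single bond, and C2-C7 drops to a single bond. The double bond that carries fluorine stays intact. C7 ends up as a saturated carbon between two double bonds.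

The one-seven hydrogen shift is drawn as `C/[C:10]([CH3:5])=[CH:1]/[CH:2]=[CH:7]\[CH:11]=[CH:6]\F>>C[C:10](=[CH2:5])/[CH:1]=[CH:2]\[CH:7]=[CH:11]/[CH2:6]F`. H5-C5 breaks here as well, but now H5-C6 forms. C5-C10, C1-C2 and C7-C11 each rise to a double bond. C10-C1, C2-C7 and C11-C6 each drop to a single bond. C6 ends up holding fluorine and two hydrogens.

That is the fork: one bond lost in both paths, and a different new bond to H5 in each. I write down what is open. How far has H5 travelled at each transition state? Is the old bond going at the pace of the new one? How high is each barrier? Do the two products differ in energy?

I need a scale for progress. The bond orders are of Wiberg's kind, in the IAO basis, at B3LYP-D3(BJ)/def2-SVP.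

I take the one-five path now. H5-C7 stands at 48% of its change in bond order at the transition state of the one-five hydrogen shift to EZ-triene path. Next I check the bond that H5 is leaving: at the transition state of the one-five hydrogen shift to EZ-triene path, H5-C5 and H5-C7 are about equally far along.

Now the one-seven path, with the same two questions. H5-C6 stands at 51% of its change in bond order at the transition state of the one-seven hydrogen shift to ZZ-triene path. For the bond being given up, at the transition state of the one-seven hydrogen shift to ZZ-triene path, H5-C5 and H5-C6 are about equally far along.

Where does each saddle point stand along its path? The transition state is central in both paths.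

Now I turn to the heights of the two saddle points over the shared reactant. Unless something else is named, an energy here is an electronic energy at ωB97M-V/def2-TZVP on geometries from B3LYP-D3(BJ)/def2-SVP in the gas phase, and a barrier is counted from the reactant at its lowest located minimum. Side by side, going from the one-seven hydrogen shift to ZZ-triene path to the one-five hydrogen shift to EZ-triene path raises the barrier in electronic energy above the reactant at its lowest located minimum at ωB97M-V/def2-TZVP//B3LYP-D3(BJ)/def2-SVP in the gas phase by 12.6 kcal/mol, from 32.3 kcal/mol to 44.9 kcal/mol. I can now state the verdict: the one-seven hydrogen shift to ZZ-triene path is favoured over the one-five hydrogen shift to EZ-triene path, of the paths computed.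

What sets the two transition states apart? I go through the measures of the hydrogen transfer. The two paths are about the same in the mean share of their change in bond order that the two forming and breaking bonds have made, the share of its change in bond order that H5-C5 has made and the synchronicity, all at the transition state. The difference I can still point to is in the drawing: H5 ends on C7 in one path and on C6 in the other.

Where do the two products lie? The reaction energy in electronic energy between the separate, relaxed molecules of the two sides at ωB97M-V/def2-TZVP//B3LYP-D3(BJ)/def2-SVP in the gas phase on the one-seven hydrogen shift to ZZ-triene path, 8.0 kcal/mol, and that on the one-five hydrogen shift to EZ-triene path, 8.2 kcal/mol, are about the same.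

Finally, I turn to the barriers at the level of the geometries. The barrier in electronic energy above the reactant at its lowest located minimum at B3LYP-D3(BJ)/def2-SVP in the gas phase on the one-five hydrogen shift to EZ-triene path, 43.4 kcal/mol, is higher than that on the one-seven hydrogen shift to ZZ-triene path, 26.6 kcal/mol.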